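Begin at the reactant end of the path, before any bond has started to change. Two molecules stand there, and the whole step is drawn as `CO[C:3](C)=[CH2:10].FC(F)(F)[C:7](=[O:6])[O:1][OH:9]>>CO[C@@:3]1(C)[CH2:10][O:9]1.FC(F)(F)[C:7]([OH:6])=[O:1]`. As drawn, from left to right, this step is an epoxidation of an alkene by a peracid (the Prilezhaev reaction).

What are the two molecules? The alkene is `[CH2:10]=[C:3](C)OC`, with its carbon-carbon double bond running from C3 to C10. The peracid is `[O:6]=[C:7]([O:1][OH:9])C(F)(F)F`, with a chain of atoms that runs from the carbonyl carbon C7 through O1 to O9 and ends in H9.

What does the alkene carry at its reacting atoms? C3 bears a methoxy group and a methyl group and has no hydrogen. C10 is a methylene end with two hydrogens. The two carbons of the double bond therefore carry different groups as drawn.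

What does the peracid carry at its reacting atoms? C7 bears a trifluoromethyl group, a double bond to O6 and a single bond to O1. O1 and O9 are joined by the peroxide link, and H9 sits on O9.

Which atom goes over to the alkene? It is O9. The bond C10-O9 forms, the bond C3-O9 forms, and C10-C3 drops to a single bond. The product from the alkene is `CO[C@@:3]1(C)[CH2:10][O:9]1`, drawn with a ring of three atoms. In that ring O9 bridges C3 and C10, and the methoxy and methyl groups stay on C3.

What does O9 give up? The bond O9-O1 breaks and the bond O9-H9 breaks, so O9 leaves the peracid without its hydrogen.

Where does H9 go? It ends on the carbonyl oxygen of the peracid: the new bond is H9-O6.

What becomes of the carbon C7? O1-C7 rises to a double bond and C7-O6 drops to a single bond. O1 is now the carbonyl oxygen and O6 the hydroxyl oxygen, and the trifluoromethyl group stays on C7. The second product is the carboxylic acid `O=C(O)C(F)(F)F`.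

That makes three bonds that form and two that break, and three more change their order, all in the same step. How far have these bonds come at the saddle point, and where does this step stand among its like?

Counted from the complex of the two partners, the energies are electronic, at B3LYP-D3(BJ)/def2-SVP in the gas phase; how far a bond has come is measured by the share made of its change in Wiberg bond order from end to end of the path. The step has a barrier of 10.0 kcal/mol and a reaction energy of -58.3 kcal/mol. At the saddle point C10-O9 measures 2.14 Å (bond order 0.28), C3-O9 measures 2.51 Å (bond order 0.09), H9-O6 measures 1.81 Å (bond order 0.09), O9-H9 measures 0.99 Å (bond order 0.77) and O9-O1 measures 1.75 Å (bond order 0.59). 17%: so far, on the mean, the several forming and breaking bonds have come at the saddle point; over 120 steps of the class, computed alike, the median is 28%, and the middle eight tenths run from 23% to 32%: this step lies under the lower end of that span. Halved at the median of their reaction energies, -52.6 kcal/mol, these steps show a median of 27% at the saddle points of the more downhill half and of 29% in the other half: in this class the bonds have come less far at the saddle points of the more downhill steps; this step is of the more downhill half. Taken class by class, 87 classes computed alike: the classes' saddle points lie at a median of 27% in the third with the most downhill median reaction energies (-107.9 kcal/mol to -31.5 kcal/mol), 39% in the middle third, 51% in the third at the uphill end (-9.5 kcal/mol to +39.7 kcal/mol); this step's class, at -52.6 kcal/mol, belongs to the first third; for related steps textbooks know this direction, the more downhill the earlier the saddle point, as the Hammond postulate.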